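Take the bonds first, and read them off the step as drawn: `C[C:7]1=[C:2](C)[C@H:3](c2ccco2)[C:9]1=O>>C[C:7](/[C:2](C)=[CH:3]/c1ccco1)=[C:9]=O`. C9-C3 breaks. That is the one bond lost outright, and no new bond forms between atoms that were apart. The other three changes sit on bonds that stay in place. C7-C2 drops to a single bond. C2-C3 rises to a double bond. C9-C7 rises to a double bond. Count them and you have four bonds to follow, all among the four carbons C7, C2, C3 and C9.

As drawn, from left to right, this step is an electrocyclic ring opening of a cyclobutenone to a vinylketene.

Now read the left-hand structure slowly. The ring has four atoms, C7, C2, C3 and C9. C7 and C2 share the ring's double bond, and each carries a methyl group. C3 carries a hydrogen and the furan ring, and it is a stereocentre as drawn. C9 carries the carbonyl oxygen. Now look at the right-hand structure. The ring of four atoms is gone, and you have an open chain. C9 has two neighbours, C7 and its oxygen, with a double bond to each. C7 and C2 still carry their methyl groups. C3 still carries its hydrogen and the furan ring, and it is now doubly bonded to C2. Neither the methyl groups nor the furan ring holds a bond that changes.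

So what do you want to know? Where along the path does the transition state lie? How high is it? Does the path run straight through, or does it stop at a resting point on the way? And how does the energy of the open chain compare with that of the ring?

You need two conventions for the answers. The level is B3LYP-D3(BJ)/def2-SVP in the gas phase and the energies are given in electronic energy, unless something else is named; a barrier is counted from the minimum at the reactant end of the path. Also, the bond orders are of Wiberg's kind, in the IAO basis.

Follow the one bond that breaks, and watch two things: the distance between C9 and C3, and the bond order that remains between them. At 51% of the stretch of the path in which the bonds change the electronic energy at B3LYP-D3(BJ)/def2-SVP in the gas phase is 20.8 kcal/mol above the minimum at the reactant end of the path, with C9-C3 at 2.08 Å (bond order 0.46). C9-C3 is half changed at 51% of the stretch of the path in which the bonds change.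

Where is the top of the climb? The transition state lies at 57% of that stretch. How would you describe that position? Judged by how far the bond changes have come, the transition state is late. And how high is the top? The calculation finds a barrier in electronic energy above the minimum at the reactant end of the path at B3LYP-D3(BJ)/def2-SVP in the gas phase that comes to 21.2 kcal/mol. Beside it stands a barrier in electronic energy above the minimum at the reactant end of the path at ωB97M-V/def2-TZVP//B3LYP-D3(BJ)/def2-SVP in the gas phase that comes to 26.6 kcal/mol.

Does the path stop anywhere on the way? The path runs in one stage.

Now go on past the top and look at C9 and C3 once more. At 96% of the stretch of the path in which the bonds change the electronic energy at B3LYP-D3(BJ)/def2-SVP in the gas phase is 13.3 kcal/mol above the minimum at the reactant end of the path, with C9-C3 at 2.53 Å (bond order 0.09). At 96% of that stretch the path is not yet at its end: the energy there lies 11.6 kcal/mol above the minimum at the product end of the path. The step carries a reaction energy of 1.7 kcal/mol in electronic energy between the minima at the two ends of the path at B3LYP-D3(BJ)/def2-SVP in the gas phase.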